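Let me start with what the forecaster had. It could see the structures, the bonds that change, the level and the medium. It could see no number of the calculation. I take the same seat and read the drawing.

The step as drawn: `COc1ccccc1[CH2:1][c:9]1[n:2][o:6][c:3](=O)[o:5]1>>COc1ccccc1[CH2:1][N:2]=[C:9]=[O:5].O=[C:3]=[O:6]`.

As drawn, from left to right, this step is a loss of carbon dioxide from a dioxazolone to an isocyanate (the Lossen type).

I read the reactant atom by atom. The five-membered ring runs C9, N2, O6, C3, O5 and back to C9. C3 also carries a carbonyl oxygen outside the ring. C9 carries the methylene carbon C1, and C1 carries a benzene ring with a methoxy group in the ortho position. Now the product side. C1 sits on N2, and N2, C9 and O5 make up the isocyanate chain. C3 leaves with O6 and its carbonyl oxygen as carbon dioxide. So one bond forms, C1-N2, and three break: C1-C9, N2-O6 and C3-O5. As drawn, C9-O5 rises to a double bond, and O6-C3 rises to a double bond.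

Now the forecaster's reasoning. The forecaster pictured C1 walking from C9 onto N2. The forecaster judged that shift to be comparatively easy for a benzyl carbon. The forecaster pictured a compact transition state with C1 roughly midway between its old and new partners. N2-O6 should be stretched there but still present. It guessed one length for C1-C9 and one for N2-O6. The forecaster concluded from those stretches that the transition state would be central. The forecaster reasoned that several bonds would reorganize at once. It thought the shift of C1 would have to keep pace with the ring opening. The forecaster inferred a figure for the barrier from that demand.

Now I open the calculation, and I go through the geometry bond by bond. I begin with C1-C9. The optimised structures have a C1-C9 distance of 1.49 Å at the reactant end of the path and a C1-C9 distance of 1.59 Å at the transition state.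

The forecast of 1.95 Å for C1-C9 came out 0.36 Å too long.

Next comes N2-O6. Here the computed geometries carry an N2-O6 distance of 1.41 Å at the reactant end of the path and an N2-O6 distance of 1.95 Å at the transition state.

The forecast of 1.85 Å for N2-O6 came out 0.10 Å too short, which counts as a hit.

Two bonds remain. The ring bond C3-O5 comes with a C3-O5 distance of 1.38 Å at the reactant end of the path and a C3-O5 distance of 2.12 Å at the transition state. For the one bond that forms, I note a C1-N2 distance of 2.22 Å and a C1-N2 distance of 1.45 Å at the product end of the path.

Lengths alone leave the look of the saddle open, so I turn to bond orders and charges. The bond orders are of Wiberg's kind, in the IAO basis and the charges are IAO charges, at B3LYP-D3(BJ)/def2-SVP. The three bonds that break stand at a C1-C9 bond order of 0.78 at the transition state, an N2-O6 bond order of 0.34 and a C3-O5 bond order of 0.20. The bond that forms has a C1-N2 bond order of 0.14. The two bonds I marked as rising to double bonds show a C9-O5 bond order of 1.51 and an O6-C3 bond order of 1.68.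

Now the charges on the two ring oxygens. The calculation assigns a charge of -0.30 e on O5 at the reactant end of the path and a charge of -0.47 e on O5 at the transition state. For the other oxygen it assigns a charge of -0.22 e on O6 at the reactant end of the path and a charge of -0.31 e on O6 at the transition state.

How far has each bond come? C1-C9 has covered 22% of the way to its product bond order, and C1-N2 has covered 13% of the way to its product bond order. N2-O6 has covered 66% of the way to its product bond order, and C3-O5 has covered 79% of the way to its product bond order. So the shift of C1 lags behind the ring opening, against the forecaster's guess that it would keep pace. The path has a single stage. On average the four forming and breaking bonds stand at 45% of their change in bond order at the transition state, and the structure has a synchronicity of 0.59 at the transition state.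

The blind forecast that the transition state would be central holds: the transition state is central.

That settles the geometry. Energy is what remains, and I need its terms. Unless something else is named, an energy here is an electronic energy at M06-2X/def2-TZVP on geometries from B3LYP-D3(BJ)/def2-SVP in the gas phase, and a barrier is counted from the minimum at the reactant end of the path.

I take the two ends of the path next. The calculation places the step at a -42.8 kcal/mol reaction energy in electronic energy between the minima at the two ends of the path at M06-2X/def2-TZVP//B3LYP-D3(BJ)/def2-SVP in the gas phase.

Then the climb itself, level by level. The barrier in electronic energy above the minimum at the reactant end of the path in the gas phase, always with the saddle point and the minima on both sides as optimised at B3LYP-D3(BJ)/def2-SVP, comes to 38.0 kcal/mol at B3LYP-D3(BJ)/def2-SVP, 37.6 kcal/mol at B3LYP-D3(BJ)/6-31G(d), 42.8 kcal/mol at ωB97M-V/def2-TZVP, 46.2 kcal/mol at ωB97X-D/def2-SVP and 46.5 kcal/mol at M06-2X/def2-TZVP.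

The blind forecast of 38.0 kcal/mol for the barrier in electronic energy above the minimum at the reactant end of the path at M06-2X/def2-TZVP//B3LYP-D3(BJ)/def2-SVP in the gas phase came out 8.5 kcal/mol too low.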